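Two groups stand on the reacting atoms in the reaction as drawn, `C[C:9]#[N+:7][N-:4][C:1](C1CCC1)=[CH2:3]>>C[C:9]1=[N:7][N:4]=[C:1](C2CCC2)[CH2:3]1`: a methyl group on C9 and a cyclobutyl group on C1. As drawn, from left to right, this step is a 1,5-electrocyclisation of an N-vinyl nitrile imine.

In the reactant, the atoms C9, N7, N4, C1 and C3 make up an open chain of five atoms. C9 stands at one end of this chain, joined to N7 by a triple bond, and the methyl group is its one other substituent. N7 carries a formal positive charge and N4 a formal negative charge. The two nitrogens are joined by a single bond, and neither bears a hydrogen or any group outside the chain. N4 is singly bonded to C1, and C1 is doubly bonded to C3, a methylene end with two hydrogens. C1 thus holds three substituents: N4, C3 and the cyclobutyl group, whose four-membered carbocycle is attached through one of its carbons. No bond of that carbocycle or of the methyl group stands among those that change.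

One new bond forms, C9-C3, between the two ends of the chain. No bond breaks as drawn. C9-N7 passes from a triple to a double bond. N4-C1 rises to a double bond. C1-C3 drops to a single bond. N4-N7 is drawn single on both sides of the arrow. What is new in the product is an uncharged five-membered ring, in which C3 is a methylene flanked by the carbon ends of the ring's two double bonds.

Counted from the reactant at its lowest located minimum; in this class one molecule passes through the saddle point; all at B3LYP-D3(BJ)/def2-SVP, geometries and harmonic frequencies too, as an ideal gas at 298.15 K and 1 atm. From electronic to Gibbs free energy a barrier adds three changes: zero-point energy, thermal enthalpy, and entropy times minus the temperature. 17.6 kcal/mol in electronic energy, 18.3 kcal/mol in free energy: a correction of +0.7 kcal/mol. The entropy term alone comes to +2.1 kcal/mol: a single molecule keeps its translation and nearly all its rotation on the way to the saddle point. 99 reactions of the class are counted: their median correction is +0.7 kcal/mol, and four of five run from -0.1 kcal/mol to +1.2 kcal/mol; here it lies inside that range. Among these reactions a correction of +0.7 kcal/mol brought the electronic barrier to the one in free energy, within a margin of 0.8 kcal/mol, in at least four cases in five. Here: 17.6 kcal/mol plus 0.7 kcal/mol makes 18.3 kcal/mol, against 18.3 kcal/mol computed: 0.0 kcal/mol apart, inside the margin.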